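`CC(C)O[C:9]1=[C:3](C)[C@H:4]2CC[C@@H:1]1[C:5]2=[O:7]>>CC(C)O[C:9]1=[CH:1]CC[CH:4]=[C:3]1C.[C-:5]#[O+:7]`

`C[C:3]1=[C:9](c2cccc(F)c2)[C@@H:1]2CC[C@H:4]1[C:5]2=[O:7]>>C[C:3]1=[CH:4]CC[CH:1]=[C:9]1c1cccc(F)c1.[C-:5]#[O+:7]`

The two reactions shown share their class: either one, taken from left to right as drawn, is a cheletropic loss of carbon monoxide from a cyclic ketone to a diene.

Both reactions share one frame on the left-hand side: a six-membered carbon ring of C1, C9, C3, C4 and two methylene carbons, with the ketone carbon C5 joined to C1 and to C4 as a one-atom bridge, a double bond between C9 and C3, and a methyl group on C3. The right-hand side of each holds two molecules: carbon monoxide, made up of C5 and O7, and a six-membered ring with two carbon-carbon double bonds. In the isopropoxy member and the 3-fluorophenyl member alike, two bonds break, C1-C5 and C4-C5. C1-C9 rises to a double bond, as does C3-C4, while C9-C3 drops to a single bond. C5-O7, drawn double on the left-hand side, is drawn triple on the right-hand side.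

The one group that is changed stands on C9. The isopropoxy member has an isopropoxy group there, bonded through its oxygen; the 3-fluorophenyl member has a 3-fluorophenyl group, bonded through a ring carbon. On each side, then, the group is on an atom whose bonds change. On the left-hand side, C9 is bonded to C1, one of the two atoms that lose their bond to C5. On the right-hand side, C9 is an inner carbon of the diene, bonded to C1 and C3.

In the solvent model no structure is relaxed again: reactants and products stand as optimised in the gas phase; a reaction energy is, for both members, the difference between the separate, relaxed molecules of the two sides, left-hand side subtracted from right-hand side; neither the kind of energy nor the level changes: each number is an electronic reaction energy at B3LYP-D3(BJ)/def2-SVP; reaction energies are ranked with their signs, the more negative being the lower, and not ranked at 1.0 kcal/mol or less apart.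

Taken in the gas phase, the reaction energy is 10.1 kcal/mol in the isopropoxy member's case and 14.1 kcal/mol in the 3-fluorophenyl member's: the isopropoxy member is lower in reaction energy by 4.0 kcal/mol.

In a conductor-like polarizable continuum model of acetonitrile the reaction energy of the isopropoxy member is 12.4 kcal/mol and that of the 3-fluorophenyl member 16.6 kcal/mol: the isopropoxy member is lower in reaction energy by 4.2 kcal/mol.

On paper, the 3-fluorophenyl member's reaction forwards and the isopropoxy member's backwards add up to an exchange, whose energy is the 3-fluorophenyl member's reaction energy less the isopropoxy member's.

The isopropoxy member's reaction energy shifts by +2.3 kcal/mol between the gas phase and the conductor-like model of acetonitrile; the 3-fluorophenyl member's shifts by +2.5 kcal/mol; the difference between the two changes by 0.2 kcal/mol, from +4.0 kcal/mol to +4.2 kcal/mol.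

For this class the count runs over 320 pairs, which draw on 264 reactions: 0.4 kcal/mol is the median size of a difference's change, 2.3 kcal/mol that of a reaction energy's shift; in eight pairs out of ten the change is 0.9 kcal/mol or less; 192 pairs can be ranked in the gas phase, and in the conductor-like model of acetonitrile the ranking is unchanged in 175, reversed in none and lost, as too close, in 17; this pair was itself counted.

For one more pair from the class, carry the difference in the gas phase over unchanged; eight times out of ten the difference in the conductor-like model of acetonitrile lies within 0.9 kcal/mol of that; the lower member stays the lower in 175 of 192 pairs that can be ranked; the 0.4 kcal/mol of a difference compares with 2.3 kcal/mol for a reaction energy on its own: at least double; the 0.9 kcal/mol reflects how the differences scatter, not how accurate the continuum model is.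

The rule, applied to this pair, misses by 0.2 kcal/mol, within the 0.9 kcal/mol allowed; the ranking is the same both times: the isopropoxy member lies lower in the gas phase and in the conductor-like model of acetonitrile.

How often such an estimate holds was counted on some computed cases of the class; for further cases it may hold less often.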